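I take the step as drawn: `CC(=O)OC[C:9]([C-:3](C#N)[N+:5](C)=[CH2:1])=[O:7]>>CC(=O)OC[C:9]1=[C:3](C#N)[N:5](C)[CH2:1][O:7]1`. One bond has to be made, and that is C1-O7. N5-C1 drops to a single bond. C9-O7 drops to a single bond. C3-C9 rises to a double bond. C3 keeps its cyano group, N5 keeps its methyl group, and C9 keeps its side chain with the ester group. The ring of the product has five members, and the formal charges of the reactant are gone from it. As drawn, from left to right, this step is a ring closure of an acyl azomethine ylide to a 4-oxazoline.

How high is the saddle point between these two ends? How far does that number move when I change the kind of energy? How far does it move when I change the level, and how far when I change the medium? Where does the step end?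

Energies are given in electronic energy at ωB97M-V/def2-TZVP//B3LYP-D3(BJ)/def2-SVP in the gas phase, unless something else is named, and a barrier is counted from the reactant at its lowest located minimum. I start from the bare number: the calculation finds a barrier of 5.6 kcal/mol in electronic energy above the reactant at its lowest located minimum at ωB97M-V/def2-TZVP//B3LYP-D3(BJ)/def2-SVP in the gas phase.

Now I go through the kinds of energy, one at a time. Zero-point energy comes in next, and I write down a barrier of 5.5 kcal/mol in electronic energy with zero-point energy above the reactant at its lowest located minimum at ωB97M-V/def2-TZVP//B3LYP-D3(BJ)/def2-SVP in the gas phase. For enthalpy I get a barrier of 5.0 kcal/mol in enthalpy above the reactant at its lowest located minimum at ωB97M-V/def2-TZVP//B3LYP-D3(BJ)/def2-SVP in the gas phase. Free energy comes with two standard states, and I note a barrier of 6.4 kcal/mol in free energy (harmonic, 1 atm) above the reactant at its lowest located minimum at ωB97M-V/def2-TZVP//B3LYP-D3(BJ)/def2-SVP in the gas phase and a barrier of 6.4 kcal/mol in free energy (harmonic, 1 M) above the reactant at its lowest located minimum at ωB97M-V/def2-TZVP//B3LYP-D3(BJ)/def2-SVP in the gas phase.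

The treatment of low modes after Grimme places the entropy of each vibration between that of a harmonic oscillator and that of a free rotor, the softer the vibration the closer to the rotor, while zero-point energy and enthalpy stay harmonic. That treatment gives a barrier of 6.0 kcal/mol in free energy (low modes after Grimme, 1 atm) above the reactant at its lowest located minimum at ωB97M-V/def2-TZVP//B3LYP-D3(BJ)/def2-SVP in the gas phase and a barrier of 6.0 kcal/mol in free energy (low modes after Grimme, 1 M) above the reactant at its lowest located minimum at ωB97M-V/def2-TZVP//B3LYP-D3(BJ)/def2-SVP in the gas phase.

Now I leave the kind of energy alone and change the level. Keeping the structures of the saddle point and of the minima on both sides as B3LYP-D3(BJ)/def2-SVP gave them, the barrier in electronic energy above the reactant at its lowest located minimum in the gas phase is 7.6 kcal/mol at B3LYP-D3(BJ)/def2-SVP, 8.1 kcal/mol at M06-2X/6-311+G(d,p), 7.8 kcal/mol at M06-2X/6-31G(d), 6.2 kcal/mol at PBE0-D3(BJ)/def2-TZVP and 5.6 kcal/mol at ωB97M-V/def2-TZVP. I take the shifts one by one. To begin with, going from B3LYP-D3(BJ)/def2-SVP to M06-2X/6-311+G(d,p)//B3LYP-D3(BJ)/def2-SVP, in electronic energy in the gas phase, moves the barrier, counted from the reactant at its lowest located minimum, by 0.5 kcal/mol, which counts as about the same. Next, going from B3LYP-D3(BJ)/def2-SVP to M06-2X/6-31G(d)//B3LYP-D3(BJ)/def2-SVP, in electronic energy in the gas phase, moves the barrier, counted from the reactant at its lowest located minimum, by 0.2 kcal/mol, which counts as about the same. Then, going from B3LYP-D3(BJ)/def2-SVP to PBE0-D3(BJ)/def2-TZVP//B3LYP-D3(BJ)/def2-SVP, in electronic energy in the gas phase, lowers the barrier, counted from the reactant at its lowest located minimum, by 1.4 kcal/mol.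

The medium comes at the end of my list, with two media and two models for each. Going from the gas phase to a conductor-like polarizable continuum model of acetonitrile at B3LYP-D3(BJ)/def2-SVP, in electronic energy, raises the barrier, counted from the reactant at its lowest located minimum, by 1.8 kcal/mol, and going from the gas phase to the SMD (solvation model based on density) continuum model of acetonitrile at B3LYP-D3(BJ)/def2-SVP, in electronic energy, raises the barrier, counted from the reactant at its lowest located minimum, by 1.3 kcal/mol. I turn to the second medium. Going from the gas phase to a conductor-like polarizable continuum model of toluene at B3LYP-D3(BJ)/def2-SVP, in electronic energy, moves the barrier, counted from the reactant at its lowest located minimum, by 0.9 kcal/mol, which counts as about the same, and going from the gas phase to the SMD (solvation model based on density) continuum model of toluene at B3LYP-D3(BJ)/def2-SVP, in electronic energy, moves the barrier, counted from the reactant at its lowest located minimum, by 0.7 kcal/mol, which counts as about the same.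

Now I go to the far end of the path. I find a reaction energy of -3.0 kcal/mol in electronic energy between the minima at the two ends of the path at B3LYP-D3(BJ)/def2-SVP in the gas phase. I close with a reaction energy of -9.6 kcal/mol in electronic energy between the minima at the two ends of the path at ωB97M-V/def2-TZVP//B3LYP-D3(BJ)/def2-SVP in the gas phase.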